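What could the forecaster see, and what not? It had the two structures, the list of bonds that change, the method and the medium. It had no energy, no length and no bond order. I start from the same place.

The reactant is `C[c:1]1[n:2][cH:7][n:8](C)[c:3]1C`. It is a five-membered ring with two nitrogens, N2 and N8. C7 stands between them and carries a hydrogen. N8 carries a methyl group. C1 and C3 each carry a methyl group as well. The product is `C[C:1](=[N+:2]=[CH-:7])/[C:3](C)=[N:8]/C`, an open chain. I compare the two drawings. N8-C7 breaks, and the ring is gone. Nothing new forms. In the chain, C1, N2 and C7 stand in a row, with a formal positive charge on N2 and a formal negative charge on C7. At the other end, N8 is drawn with a double bond to C3.

Now the forecaster's line of thought. The forecaster reasoned that the cost would be a strong ring bond plus the stabilisation of the cyclic pi system. It thought that the new cumulated unit and the imine would repay only part of this. The forecaster judged that the methyl groups could not make up the difference. The open form should therefore lie high above the ring. From this the forecaster concluded that the transition state would look like the product, with the ring bond already stretched and the charges already separated. For the barrier it reasoned that a ring bond lost without a new bond in return should be costly, and it expected a high-energy ylide product to push the value toward the upper part of its range. For the breaking bond the forecaster assumed a stretch in proportion to the normal length.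

I go to the calculation and take the geometry before anything else. The ring starts with N8-C7 at 1.37 Å at the reactant end of the path. The optimised saddle point has N8-C7 at 2.65 Å at the transition state. On this distance, the forecast of 2.20 Å for N8-C7 came out 0.45 Å too short. The motion along the path there has a single imaginary frequency of 160i cm-1.

Next question: how much bonding is left across the gap? One convention is needed here: by bond order is meant the Wiberg bond order in the IAO basis, by charge the IAO charge, at B3LYP-D3(BJ)/def2-SVP. The saddle point keeps a bond order of 0.17 for N8-C7 at the transition state. The neighbours come next, and I find a bond order of 2.05 for C7-N2 and a bond order of 1.75 for N8-C3. Between the two carbons there is a bond order of 1.09 for C3-C1. The charges go with this. I set C7 with a charge of 0.03 e at the reactant end of the path beside C7 with a charge of -0.12 e at the transition state. For the nitrogen I set N8 with a charge of -0.08 e at the reactant end of the path beside N8 with a charge of -0.30 e at the transition state.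

Where on the path does the saddle point stand? N8-C7 stands at 92% of its change in bond order. The path runs in one stage. The blind forecast that the transition state would be late holds: the transition state is late.

Only the energies remain. The convention is stated once: energies are given in electronic energy at ωB97M-V/def2-TZVP//B3LYP-D3(BJ)/def2-SVP in the gas phase, unless something else is named, and a barrier is counted from the minimum at the reactant end of the path. For the open chain against the ring I get a reaction energy of 71.0 kcal/mol in electronic energy between the minima at the two ends of the path at ωB97M-V/def2-TZVP//B3LYP-D3(BJ)/def2-SVP in the gas phase. The climb to the saddle point comes out as a barrier of 72.5 kcal/mol in electronic energy above the minimum at the reactant end of the path at ωB97M-V/def2-TZVP//B3LYP-D3(BJ)/def2-SVP in the gas phase. As to that height, the blind forecast of 70.0 kcal/mol for the barrier in electronic energy above the minimum at the reactant end of the path at ωB97M-V/def2-TZVP//B3LYP-D3(BJ)/def2-SVP in the gas phase came out 2.5 kcal/mol too low.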